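Start from the structures: `Clc1ccc([CH:3]=[N+:8]=[N-:4])cc1.N#CC[C:5]#[CH:9]>>N#CC[C:5]1=[CH:9][C@H:3](c2ccc(Cl)cc2)[N:8]=[N:4]1`. On the left-hand molecule, C3 carries one hydrogen and a phenyl ring with chlorine para to C3, and N8 and N4 run on from C3 as a chain, with a formal plus on N8 and a formal minus on N4. On the alkyne, C9 is the terminal carbon with its hydrogen, and C5 carries a methylene group that ends in the cyano group. The step drawn here, read from left to right, is a 1,3-dipolar cycloaddition of a diazo compound to an alkyne. Two bonds form, C3-C9 and N4-C5, and the product is a five-membered ring. In that ring C3-N8 drops to a single bond, and C9-C5, a triple bond on the left, stands as a double bond on the right.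

What stays open is the height of the saddle point between these two ends. What number do I write down for it, and from which starting point is it counted? How far does that number move with the level on the same geometries, and with a continuum medium around the molecules?

The setting, unless another is named: electronic energy, ωB97M-V/def2-TZVP//B3LYP-D3(BJ)/def2-SVP, the gas phase; a barrier is measured from the separated molecules. With that convention, the step has a 14.5 kcal/mol barrier at ωB97M-V/def2-TZVP//B3LYP-D3(BJ)/def2-SVP in the gas phase, in electronic energy, above the separated molecules.

Note to self: the reactant end of the path is a minimum, the complex of the two partners, and that minimum is a starting point of its own. The same saddle point carries an 18.3 kcal/mol barrier at ωB97M-V/def2-TZVP//B3LYP-D3(BJ)/def2-SVP in the gas phase, in electronic energy, above the complex of the two partners. How far apart do the two zeros lie at the level of the geometry optimisation? Counted from the complex of the two partners the barrier in electronic energy at B3LYP-D3(BJ)/def2-SVP in the gas phase is 5.6 kcal/mol higher than counted from the separated molecules. One caution: in a basis of this size each partner borrows the other's basis functions once the two are close, which lowers the complex and the transition state by a few kcal/mol against the separated molecules (basis-set superposition).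

Now keep the structures fixed and change the level: what does the barrier read then? Level after level on the same structures (the saddle point and the minima on both sides, from B3LYP-D3(BJ)/def2-SVP), the barrier in electronic energy above the separated molecules in the gas phase reads 11.1 kcal/mol at B3LYP-D3(BJ)/def2-SVP, 13.2 kcal/mol at B3LYP-D3(BJ)/def2-TZVP, 12.0 kcal/mol at PBE0-D3(BJ)/def2-TZVP and 14.5 kcal/mol at ωB97M-V/def2-TZVP. Against the geometry's own level, two shifts go into these notes. In electronic energy in the gas phase, the change from B3LYP-D3(BJ)/def2-SVP to B3LYP-D3(BJ)/def2-TZVP//B3LYP-D3(BJ)/def2-SVP raises the barrier, counted from the separated molecules, by 2.1 kcal/mol. In electronic energy in the gas phase, the change from B3LYP-D3(BJ)/def2-SVP to PBE0-D3(BJ)/def2-TZVP//B3LYP-D3(BJ)/def2-SVP moves the barrier, counted from the separated molecules, by 0.9 kcal/mol, which counts as about the same.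

Last comes the medium around the molecules, in four continuum settings. With one solvent, the barrier, counted from the separated molecules, rises by 1.6 kcal/mol on the way from the gas phase into a conductor-like polarizable continuum model of acetonitrile, at B3LYP-D3(BJ)/def2-SVP, in electronic energy, and the barrier, counted from the separated molecules, rises by 1.1 kcal/mol on the way from the gas phase into the SMD (solvation model based on density) continuum model of acetonitrile, at B3LYP-D3(BJ)/def2-SVP, in electronic energy. With the other solvent, the barrier, counted from the separated molecules, moves by 0.9 kcal/mol, which counts as about the same, on the way from the gas phase into a conductor-like polarizable continuum model of toluene, at B3LYP-D3(BJ)/def2-SVP, in electronic energy, and the barrier, counted from the separated molecules, moves by 0.5 kcal/mol, which counts as about the same, on the way from the gas phase into the SMD (solvation model based on density) continuum model of toluene, at B3LYP-D3(BJ)/def2-SVP, in electronic energy.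

Where does the step lead? The step has a -52.4 kcal/mol reaction energy at ωB97M-V/def2-TZVP//B3LYP-D3(BJ)/def2-SVP in the gas phase, in electronic energy, between the minima at the two ends of the path. The path shows a -46.5 kcal/mol reaction energy at B3LYP-D3(BJ)/def2-SVP in the gas phase, in electronic energy, between the minima at the two ends of the path.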